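`N/N=[C:3](\N)[C:8](N)(O)[C-:9]=[NH2+:1]`

An amino group sits on C3, an amino group and a hydroxyl group sit on C8, and the charged pair C9 and N1 stands next to C8 in `N/N=[C:3](\N)[C:8](N)(O)[C-:9]=[NH2+:1]>>N/N=[C:3](N)/[C:9]([NH2:1])=[C:8](/N)O`. Sorted by what happens to the bonds, this step stands with steps that start from one molecule, from a public data set, recomputed alike, in which likewise a carbon-carbon bond forms, a carbon-carbon bond breaks, a carbon-carbon single bond becomes a double bond and a carbon-nitrogen double bond becomes a single bond. Of a structure only the changing bonds, and which of them have an atom in common, decide on membership; 10 non-hydrogen atoms is the largest member's size.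

The reactant is an open chain of three carbons, C3, C8 and C9, with no ring in the drawing. C3 carries its amino group and a double bond to a nitrogen that bears a further amino group. C8 has four single bonds: to C3, to C9, to its amino group and to its hydroxyl group. C9 has two neighbours, C8 and N1; it bears a formal negative charge, and N1, a nitrogen with two hydrogens, bears a formal positive charge across the double bond between them. In the step, C3 passes from C8 to the neighbouring C9: C3-C9 forms and C8-C3 breaks. C9-N1 drops to a single bond, and C8-C9 rises to a double bond. At the saddle point three of the four labelled atoms form a ring, and the other labelled atom lies outside it. In the product, C9 bears C3 and N1, now an amino nitrogen, and the formal charges are gone.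

Geometries from B3LYP-D3(BJ)/def2-SVP; on them electronic energies in the gas phase, barriers from the minimum at the reactant end of the path. +2.2 kcal/mol: by so much this step's barrier moves from B3LYP-D3(BJ)/def2-SVP, 29.3 kcal/mol, to ωB97M-V/def2-TZVP, 31.5 kcal/mol. That move has a median of +3.5 kcal/mol in its class (137 steps computed alike) and runs from +1.8 kcal/mol to +5.4 kcal/mol in eight of ten: this step lies inside that span. The barrier at B3LYP-D3(BJ)/def2-SVP with the class's median added came within 1.9 kcal/mol of the barrier at ωB97M-V/def2-TZVP in eight of ten or more of these steps: allow for as much on a next step of the class. Left as it stands, this step's 29.3 kcal/mol at B3LYP-D3(BJ)/def2-SVP lies 2.2 kcal/mol from its barrier at ωB97M-V/def2-TZVP; adding the median gives 32.8 kcal/mol and leaves 1.3 kcal/mol: within the allowance. This step is one of the 137 steps counted.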